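`O=[S@:3]1[CH2:2][CH:5]=[CH:6][C@@H:7](c2cccc(Cl)c2)[O:1]1`

The bonds to break are C2-S3 and C7-O1, and no new bond joins atoms that stand apart in the reactant: `O=[S@:3]1[CH2:2][CH:5]=[CH:6][C@@H:7](c2cccc(Cl)c2)[O:1]1>>O=[S:3]=[O:1].Clc1cccc(/[CH:7]=[CH:6]/[CH:5]=[CH2:2])c1`. As drawn, from left to right, this step is a retro-hetero-Diels-Alder loss of sulfur dioxide from a sultine to a diene. The reactant is a six-membered ring of S3, C2, C5, C6, C7 and O1, with a double bond between C5 and C6. S3 is bonded to C2 and O1 and carries a further, doubly bonded oxygen outside the ring. C2 is a methylene carbon, and C5 and C6 each bear one hydrogen. C7 bears one hydrogen and a phenyl ring with chlorine meta to the point of attachment. S3 and C7 are stereocentres as drawn. The product side holds two molecules. One is sulfur dioxide, in which S3 carries O1 and the oxygen from outside the ring, each by a double bond; O1-S3 rises to a double bond. The other is the diene, an open chain of C2, C5, C6 and C7 with the chlorophenyl group on C7 and a methylene end at C2. C2-C5 rises to a double bond, C6-C7 rises to a double bond, and C5-C6 drops to a single bond. Across C6-C7 the chlorophenyl group is drawn trans to C5. One set of geometries, optimised at B3LYP-D3(BJ)/def2-SVP, serves both levels; the comparison is of electronic energies in the gas phase; each reaction energy is taken between the separate, relaxed molecules of the two sides. For this step the calculation gives a reaction energy of 1.8 kcal/mol at B3LYP/def2-SVP and of 10.2 kcal/mol at B3LYP-D3(BJ)/def2-SVP; the shift is +8.4 kcal/mol. Within the class, over 326 counted steps, the median shift is +7.7 kcal/mol and eight of ten fall between +6.0 kcal/mol and +8.9 kcal/mol; this step, one of those counted, lies inside that span. With a further step of this class in hand, the reaction energy at B3LYP-D3(BJ)/def2-SVP is estimated as the one at B3LYP/def2-SVP plus 7.7 kcal/mol, give or take 1.7 kcal/mol, that span's farthest reach from its median; that margin is on the change of level alone. Worked on this step, 1.8 kcal/mol plus 7.7 kcal/mol makes 9.5 kcal/mol, where B3LYP-D3(BJ)/def2-SVP gives 10.2 kcal/mol; the difference, 0.7 kcal/mol, is inside the margin. The def2-SVP basis is too small for the bonds of oxidised sulfur. For steps of this kind the more reliable ωB97M-V/def2-TZVP puts the reaction energy about 6 kcal/mol lower than B3LYP-D3(BJ)/def2-SVP does, which would make it about +4 kcal/mol for this step.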